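The bonds to be made and broken can be read from the labelled reaction, `CC[C:3](C)=[C:9]=O.CCC[CH:5]=[O:1]>>CCC[C@@H:5]1[C@:3](C)(CC)[C:9](=O)[O:1]1`. As drawn, from left to right, this step is a [2+2] cycloaddition of a ketene with a carbonyl compound to a beta-lactone. Two bonds have to be made, C3-C5 and C9-O1, and each of them joins an atom of one molecule to an atom of the other. Two further bonds are drawn double on the left and single on the right: C3-C9 drops to a single bond, and C5-O1 drops to a single bond. No atom or group passes from one molecule to the other.

The ketene, `CC[C:3](C)=[C:9]=O`, has a double bond between C3 and C9, and C9 carries a second double bond to an oxygen without a label. That oxygen stays on C9 in the product as drawn. C3 carries a methyl group and an ethyl group, so it bears no hydrogen. The aldehyde, butanal, is `CCC[CH:5]=[O:1]`: C5 carries one hydrogen and a propyl group, and O1 is its carbonyl oxygen, bonded to C5 alone. The pairing is thus carbon to carbon at C3 and C5, and carbon to oxygen at C9 and O1.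

In the product, `CCC[C@@H:5]1[C@:3](C)(CC)[C:9](=O)[O:1]1`, the new bonds C3-C5 and C9-O1 close a ring of four atoms, with O1 as the ring oxygen and C9 as the ring's carbonyl carbon. C3 is now a quaternary carbon, and both C3 and C5 are stereocentres, drawn with a defined configuration.

Gas phase, electronic energies, barriers from the separated molecules; the geometries come from B3LYP-D3(BJ)/def2-SVP. The barrier of this step: 22.3 kcal/mol at B3LYP-D3(BJ)/def2-SVP; 25.9 kcal/mol at B3LYP-D3(BJ)/def2-TZVP; the move, +3.6 kcal/mol. For that change the class's median is +3.0 kcal/mol over 357 steps computed alike; eight of ten lie between +2.2 kcal/mol and +4.1 kcal/mol; this step lies inside that span. In eight of ten or more of these steps the class's median, added to the barrier at B3LYP-D3(BJ)/def2-SVP, gave the barrier at B3LYP-D3(BJ)/def2-TZVP to within 1.1 kcal/mol: on a next step of the class computed alike allow for that much. For this step too the sum came within the allowance: 25.3 kcal/mol, 0.6 kcal/mol from its barrier at B3LYP-D3(BJ)/def2-TZVP.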